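Given the step `C[CH:9]=[O:7].[H]/N=C(\N)C[CH:8]=C>>[H]/N=C(\N)C[C:8](=C)[CH:9](C)[OH:7]`, with C9-C8 and O7-H8 to be made and C8-H8 to be broken, what happens at these atoms and what barrier does the step carry?

The steps of its class are taken from two public data sets and computed anew: those in which the same pattern of bonds between the same elements forms, breaks and changes in order.

The two molecules are acetaldehyde, `C[CH:9]=[O:7]`, and an amidine with an allyl group on its central carbon, `[H]/N=C(\N)C[CH:8]=C`. In acetaldehyde, C9 carries a methyl group and a hydrogen and is joined to O7 by a double bond; O7 carries nothing else. In the amidine, the central carbon bears an imino group, an amino group and a methylene group. That methylene group links it to C8, the inner carbon of the terminal double bond. C8 carries H8 and is doubly bonded to a methylene end. The amidine group has no labelled atom, and neither molecule carries a formal charge as drawn.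

Four bonds change in this step. C9-C8 forms, O7-H8 forms, C8-H8 breaks, and C9-O7 drops to a single bond. H8 passes from C8 to O7 in the same step, while C8 becomes attached to C9. At the saddle point the reacting atoms C8, H8, O7 and C9 form a ring of four atoms.

The product is the secondary alcohol `[H]/N=C(\N)C[C:8](=C)[CH:9](C)[OH:7]`, in which the new C9-C8 bond joins the two molecules. C8 now bears C9 where it bore H8, C9 bears a hydroxyl group in addition to its methyl group and hydrogen, and O7 bears the former H8.

Gas phase, electronic energies, barriers from the separated molecules; the geometries come from B3LYP-D3(BJ)/def2-SVP.

The barrier of this step: 74.5 kcal/mol at B3LYP/def2-SVP; 69.8 kcal/mol at B3LYP-D3(BJ)/def2-SVP; the move, -4.7 kcal/mol.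

Of its class 89 steps are computed alike: for them that move has a median of -4.8 kcal/mol, and eight of ten lie between -6.6 kcal/mol and -3.8 kcal/mol: this step lies inside that span.

What to allow for on a next step of this class computed alike: 1.8 kcal/mol around the barrier at B3LYP/def2-SVP with the class's median added, as in eight of ten or more of these steps.

For this step the sum is 69.7 kcal/mol and the barrier at B3LYP-D3(BJ)/def2-SVP 69.8 kcal/mol: 0.1 kcal/mol apart, within the allowance; with nothing added the two barriers lie 4.7 kcal/mol apart; this step is itself among the 89 steps counted.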